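The trifluoromethyl member: `CC(C)[C:3]#[N+:9][O-:4].FC(F)(F)[C:6]#[CH:1]>>CC(C)[c:3]1[n:9][o:4][cH:1][c:6]1C(F)(F)F`

The methoxymethyl member: `CC(C)[C:3]#[N+:9][O-:4].COC[C:6]#[CH:1]>>COC[c:6]1[c:3](C(C)C)[n:9][o:4][cH:1]1`

The two reactions shown share their class: either one, taken from left to right as drawn, is a 1,3-dipolar cycloaddition of a nitrile oxide to an alkyne.

The trifluoromethyl member and the methoxymethyl member have one and the same nitrile oxide on the left-hand side, with an isopropyl group on C3, a triple bond between C3 and N9, a positive formal charge on N9 and a negative one on O4. Its partner in each case is a terminal alkyne, with the triple bond C6-C1 and a hydrogen on C1. The right-hand side of each member is one neutral molecule built on a ring of five atoms, joined in the sequence C3, N9, O4, C1, C6. Two bonds are new there in both members: C3-C6 and O4-C1. The triple bonds C3-N9 and C6-C1 are gone, each of these atom pairs now being joined by a ring bond, and the formal charges on N9 and O4 are gone as well.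

The one group that is changed is the substituent on C6: trifluoromethyl in one member, methoxymethyl in the other. On both sides it is bonded through its carbon directly to C6, an atom whose bonds change. On the left-hand side C6 is an alkyne carbon; on the right-hand side it is a ring atom with C3 and C1 as neighbours. In the methoxymethyl member the group's oxygen stands one carbon away from C6.

Which member has the lower, that is the more negative, reaction energy is said only for differences above 1.0 kcal/mol; the same structures, those optimised at B3LYP-D3(BJ)/def2-SVP, are used at both levels; only the level changes; the reaction energies stay electronic and in the gas phase; a reaction energy is, for both members, the difference between the separate, relaxed molecules of the two sides, left-hand side subtracted from right-hand side.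

At B3LYP-D3(BJ)/def2-SVP the reaction energy of the trifluoromethyl member is -88.0 kcal/mol and that of the methoxymethyl member -83.3 kcal/mol; the trifluoromethyl member's reaction energy is the lower of the two, by 4.7 kcal/mol.

The reaction energies at B3LYP-D3(BJ)/def2-TZVP are -80.4 kcal/mol (the trifluoromethyl member) and -75.7 kcal/mol (the methoxymethyl member); the two differ by 4.7 kcal/mol, with the trifluoromethyl member the lower.

The difference, the methoxymethyl member's reaction energy less the trifluoromethyl member's, is itself a reaction energy: that of a formal exchange, the methoxymethyl member's reaction run forwards and the trifluoromethyl member's run backwards.

Putting B3LYP-D3(BJ)/def2-TZVP in place of B3LYP-D3(BJ)/def2-SVP shifts the trifluoromethyl member's reaction energy by +7.6 kcal/mol and the methoxymethyl member's by +7.6 kcal/mol: the difference stays at +4.7 kcal/mol, the same to the tenth.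

In this class, where 245 pairs of 172 reactions are counted, by size, reaction energies shift by 6.1 kcal/mol in the median and differences change by 0.4 kcal/mol; eight in ten differences change by no more than 0.9 kcal/mol; 156 pairs can be ranked at B3LYP-D3(BJ)/def2-SVP, and at B3LYP-D3(BJ)/def2-TZVP the ranking is unchanged in 144, reversed in none and lost, as too close, in 12; this pair was itself counted for the class.

On a further pair from this class, the difference at B3LYP-D3(BJ)/def2-SVP is kept as the estimate at B3LYP-D3(BJ)/def2-TZVP, with 0.9 kcal/mol either way covering eight cases out of ten; the ranking is kept in 144 of 156 ranked pairs; single reaction energies are shifted at least twice as much, 6.1 kcal/mol against 0.4 kcal/mol in the median; agreement between the two settings is counted; the accuracy of either level is a separate matter.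

The rule holds exactly here: the difference is the same to the tenth at both settings; the trifluoromethyl member stays the lower member, at B3LYP-D3(BJ)/def2-SVP and at B3LYP-D3(BJ)/def2-TZVP.

How often such an estimate holds was counted on some computed cases of the class; for further cases it may hold less often.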